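`C[C:3](C)(c1cccc([N+](=O)[O-])c1)[C:4](=[O:9])[N-:2][Cl:1]`

Does chloride leave N2 on its own, or is C3 already moving across as it goes?

As drawn, the step is `C[C:3](C)(c1cccc([N+](=O)[O-])c1)[C:4](=[O:9])[N-:2][Cl:1]>>C[C:3](C)(c1cccc([N+](=O)[O-])c1)[N:2]=[C:4]=[O:9].[Cl-:1]`. As drawn, from left to right, this step is a Hofmann rearrangement of an N-haloamide anion to an isocyanate and a halide ion.

N2 carries the negative charge and bears Cl1, and it is bonded to the carbonyl carbon C4, which is bonded to C3. C3 bears two methyl groups and a benzene ring with a nitro group. Three bonds change as drawn: C3-N2 forms, while C3-C4 and N2-Cl1 break. C4-N2 gains double-bond character. Do these changes pass through a single saddle point, or does an intermediate stand between them?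

The path runs in one stage. What must be known next is the geometry of that saddle point. The optimised structure, with a single imaginary frequency of 432i cm-1, has C3-N2 at 2.24 Å and C3-C4 at 1.83 Å and N2-Cl1 at 2.36 Å at the transition state. For comparison, the path starts with N2-Cl1 measuring 1.81 Å at the reactant end of the path and C3-C4 measuring 1.57 Å, and it ends with C3-N2 measuring 1.46 Å at the product end of the path.

A distance alone leaves open how far each bond has changed. The bond orders are of Wiberg's kind, in the IAO basis and the charges are IAO charges. How far has each bond come? N2-Cl1 has made 60% of its change in bond order at the transition state; C3-C4 has made 43% of its change in bond order; C3-N2 has made 19% of its change in bond order.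

Does C3 move toward N2 while Cl1 is leaving, or does it wait? Along the path C3-N2 lags behind N2-Cl1, and along the path C3-C4 changes before C3-N2. Where between reactant and product does this saddle point lie? This is a central transition state, and on average the three forming and breaking bonds stand at 41% of their change in bond order at the transition state.

Which atom takes up the electrons of the breaking N2-Cl1 bond? The calculation sets Cl1 with a charge of -0.14 e at the reactant end of the path beside Cl1 with a charge of -0.66 e at the transition state.

How high is the climb through this saddle point? Unless something else is named, an energy here is an electronic energy at B3LYP-D3(BJ)/ma-def2-SVP (with p functions on hydrogen) in a conductor-like polarizable continuum model of water and a barrier is counted from the reactant at its lowest located minimum; the geometries were optimised in that medium too. The calculation gives a barrier of 13.5 kcal/mol at B3LYP-D3(BJ)/ma-def2-SVP (with p functions on hydrogen) in a conductor-like polarizable continuum model of water, in electronic energy, above the reactant at its lowest located minimum. Where does the step end? The computed balance of the step is a -46.8 kcal/mol reaction energy at B3LYP-D3(BJ)/ma-def2-SVP (with p functions on hydrogen) in a conductor-like polarizable continuum model of water, in electronic energy, between the separate, relaxed molecules of the two sides. With the geometries unchanged, a better level, ωB97M-V/def2-TZVP, gives this step a barrier of 22.3 kcal/mol. On the same geometries ωB97M-V/def2-TZVP puts this step's reaction energy about 7 kcal/mol higher than B3LYP-D3(BJ)/ma-def2-SVP does, which would make it about -40 kcal/mol.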